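Two bicyclic reactants to compare, `FC(F)(F)O[C:7]1=[CH:1][C@H:9]2[CH:4]=[CH:5][C@@H:2]1O2` and `Fc1cc(F)cc([C:7]2=[CH:1][C@H:9]3[CH:4]=[CH:5][C@@H:2]2O3)c1`, and they differ only in the group on C7: trifluoromethoxy in one, 3,5-difluorophenyl in the other. Labelled, the step of the trifluoromethoxy member is `FC(F)(F)O[C:7]1=[CH:1][C@@H:9]2O[C@H:2]1[CH:5]=[CH:4]2>>FC(F)(F)O[c:7]1[cH:1][cH:9]o[cH:2]1.[CH:4]#[CH:5]`. The skeleton is the same in both. C7 carries the group and is double-bonded to C1, while C2 and C9 are the two bridgeheads, joined through the ring oxygen. C4 and C5 are the two carbons of the other double bond. C9-C4 and C2-C5 break, C4 and C5 leave as acetylene, and the ring that stays is a furan. No bond to the group breaks, and C7 keeps all its neighbours. C7 is bonded to C2, and C2-C5 breaks, so the group stands next to an atom that loses a bond.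

The forecaster expected the 3,5-difluorophenyl ring to conjugate with the pi system taking shape around C7. It reasoned that the two fluorines would dampen the ring's donating character and leave the conjugation in place. The forecaster argued that the conjugated product would pass part of its gain to the transition state. The trifluoromethoxy group was thought to be a poor pi donor. The forecaster assumed that this group would give the forming ring no conjugation. The forecaster concluded that the aryl member would have the lower barrier, and it guessed a size for the gap.

Energies are given in electronic energy at ωB97M-V/def2-TZVP//B3LYP-D3(BJ)/def2-SVP in the gas phase, unless something else is named, and a barrier is counted from the reactant at its lowest located minimum. The blind forecast that the 3,5-difluorophenyl member would have the lower barrier holds: the barrier in electronic energy above the reactant at its lowest located minimum at ωB97M-V/def2-TZVP//B3LYP-D3(BJ)/def2-SVP in the gas phase for the 3,5-difluorophenyl member, 41.6 kcal/mol, is lower than that for the trifluoromethoxy member, 42.9 kcal/mol. As for the size of the gap, the blind forecast of 1.5 kcal/mol for the gap by which the 3,5-difluorophenyl member would lie below the other, both barriers taken in electronic energy above the reactant at its lowest located minimum at ωB97M-V/def2-TZVP//B3LYP-D3(BJ)/def2-SVP in the gas phase, came out 0.2 kcal/mol too large, which counts as a hit. Side by side, the barrier in electronic energy above the reactant at its lowest located minimum at ωB97M-V/def2-TZVP//B3LYP-D3(BJ)/def2-SVP in the gas phase of the trifluoromethoxy member lies 1.3 kcal/mol above that of the 3,5-difluorophenyl member.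

Now the transition states, one bond at a time. The group stands on C7, beside C2. The bond to ask about next is C2-C5. C2-C5 at the transition state of the trifluoromethoxy member, 2.13 Å, is longer than that bond at the transition state of the 3,5-difluorophenyl member, 2.09 Å. C9 is bonded to C1, the other carbon of the double bond at C7. The other bond that breaks is C9-C4. C9-C4 at the transition state of the trifluoromethoxy member, 2.19 Å, is shorter than that bond at the transition state of the 3,5-difluorophenyl member, 2.23 Å. Inside the trifluoromethoxy member, C9-C4 at the transition state of the trifluoromethoxy member, 2.19 Å, is longer than C2-C5, 2.13 Å. Inside the 3,5-difluorophenyl member, C9-C4 at the transition state of the 3,5-difluorophenyl member, 2.23 Å, is longer than C2-C5, 2.09 Å.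

For the progress of each bond, bond orders are Wiberg bond orders in the IAO basis, at B3LYP-D3(BJ)/def2-SVP. At the transition state of the trifluoromethoxy member, C9-C4 and C2-C5 are about equally far along. Across the pair, the two members are about the same in the share of its change in bond order that C9-C4 has made and the share of its change in bond order that C2-C5 has made, all at the transition state.

On the product side stand the substituted furan and acetylene. The reaction energy in electronic energy between the separate, relaxed molecules of the two sides at ωB97M-V/def2-TZVP//B3LYP-D3(BJ)/def2-SVP in the gas phase for the 3,5-difluorophenyl member, 16.2 kcal/mol, is lower than that for the trifluoromethoxy member, 18.2 kcal/mol. Turning back to the barriers, the barrier in electronic energy above the reactant at its lowest located minimum at B3LYP-D3(BJ)/def2-SVP in the gas phase for the 3,5-difluorophenyl member, 36.8 kcal/mol, and that for the trifluoromethoxy member, 37.7 kcal/mol, are about the same.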